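Notes to self on this step, starting with what sits where. In `C=[C:9](C)[C:8](C)=O`, C9 carries a methyl group and a methylene end through its double bond, and it is joined to C8. C8 carries a second methyl group and the carbonyl oxygen. In `N[CH:5]=O`, C5 carries the amino group, the carbonyl oxygen and H5. So one reacting carbon has a hydrogen and two heteroatoms on it, and the other two reacting carbons sit next to each other in the chain of the first molecule.

The whole reaction as drawn is `C=[C:9](C)[C:8](C)=O.N[CH:5]=O>>C[C:8](=O)[C:5](N)=O.C=[CH:9]C`.

Reading across the arrow: C8-C9 breaks and C8-C5 forms, so C8 with its methyl group and oxygen moves over to C5. C5-H5 breaks and C9-H5 forms, so H5 goes the other way. Two bonds form and two break. The double bond at C9 is there on both sides, and so are the carbonyl groups on C8 and C5. In the new molecule, C8 and C5 are joined, each with its own oxygen, and the amino group is still on C5. The other new molecule has the former H5 on C9, next to the methyl group and the methylene end. At the transition state C5, H5, C9 and C8 form a ring of four atoms.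

What would one expect from this alone? The forecaster reasoned that no allowed six-electron arrangement would be on offer. It also reasoned that no stable intermediate would open a stepwise channel. The step should pass through a single saddle point with the hydrogen between two carbons as a carbon-carbon bond is cut. The forecaster guessed a value for the barrier from that picture. The forecaster judged that the reaction would be close to thermoneutral, with one carbon-carbon and one carbon-hydrogen bond traded for equivalents. The transition state should then be central. For the hydrogen, the forecaster expected C5-H5 to change before C9-H5. The forecaster concluded that the path would run in one stage with no intermediate and no shoulder.

Now the path itself. For the energies, what follows is electronic energy at B3LYP-D3(BJ)/def2-SVP in the gas phase wherever nothing else is named, with each barrier counted from the complex of the two partners. By bond order is meant the Wiberg bond order in the IAO basis, by charge the IAO charge.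

The ring of four atoms is the place to watch on the computed path, and at 27% of the stretch of the path in which the bonds change the electronic energy at B3LYP-D3(BJ)/def2-SVP in the gas phase is 58.9 kcal/mol above the complex of the two partners, with C9-H5 at 1.81 Å (bond order 0.03), C8-C5 at 2.12 Å (0.12), C5-H5 at 1.12 Å (0.65), C8-C9 at 1.73 Å (0.80).

Where on the path does the top of the barrier sit? The transition state lies at 44% of the stretch of the path in which the bonds change. The blind forecast that the transition state would be central holds: judged by how far the bond changes have come, the transition state is central.

How high is that top? The calculation finds a barrier of 82.5 kcal/mol in electronic energy above the complex of the two partners at B3LYP-D3(BJ)/def2-SVP in the gas phase. Re-evaluating the same geometry gives a barrier of 84.9 kcal/mol in electronic energy above the complex of the two partners at ωB97M-V/def2-TZVP//B3LYP-D3(BJ)/def2-SVP in the gas phase. The blind forecast of 62.0 kcal/mol for the barrier in electronic energy above the complex of the two partners at B3LYP-D3(BJ)/def2-SVP in the gas phase was 20.5 kcal/mol too low.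

Next, the two carbon-carbon bonds at C8, the one being lost and the one being made. Along the path C8-C9 and C8-C5 change together. Turning to the two bonds of H5, the blind forecast that C5-H5 would change before C9-H5 along the path has the bond orders leaning its way: they put C5-H5 ahead, though it does not lead by enough on every measure for a firm call.

How many stages does the path have? The forecast that the path would run in one stage holds: along the path the bonds change in one stage.

Past the saddle point the same four bonds are the ones to read once more, and at 99% of the stretch of the path in which the bonds change the electronic energy at B3LYP-D3(BJ)/def2-SVP in the gas phase is 28.4 kcal/mol above the complex of the two partners, with C9-H5 at 1.09 Å (bond order 0.87), C8-C5 at 1.61 Å (0.83), C5-H5 at 2.00 Å (0.02), C8-C9 at 2.45 Å (0.05).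

The point at 99% of that stretch is not the path's end: its energy stands 24.3 kcal/mol above the minimum at the product end of the path. The calculation gives a 4.1 kcal/mol reaction energy in electronic energy between the minima at the two ends of the path at B3LYP-D3(BJ)/def2-SVP in the gas phase.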